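Student: How do `C=CCN=[N+]=[N-]` and `C#CCOCC` turn into a ring, and what does the calculation say about the way there?

Tutor: Let us start at the reactant end of the path and read the two molecules as drawn. The whole step is `C=CC[N:7]=[N+:8]=[N-:3].CCOC[C:4]#[CH:1]>>C=CC[n:7]1[n:8][n:3][c:4](COCC)[cH:1]1`. The step drawn here, read from left to right, is a 1,3-dipolar cycloaddition of an azide to an alkyne.

Take the azide. Its three nitrogens form a chain: N7 carries the carbon chain with the terminal double bond, N8 stands in the middle with a formal positive charge, and N3 stands at the free end with a formal negative charge. Now the alkyne. C1 is the terminal carbon and carries the hydrogen, C4 carries the side chain with the ether oxygen, and C1-C4 is the triple bond between them. Compare the right-hand side, `C=CC[n:7]1[cH:1][c:4](COCC)[n:3][n:8]1`, which holds a five-membered ring. Two bonds form: N7-C1 joins one end of the azide to the terminal carbon, and N3-C4 joins the other end to the substituted carbon. N7-N8, N8-N3 and C1-C4 stay in that ring as links between its atoms.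

To trace these bonds we need two conventions. The level here is B3LYP-D3(BJ)/def2-SVP in the gas phase and the kind of energy electronic energy, save where another is named; a barrier is measured from the complex of the two partners. The bond orders are of Wiberg's kind, in the IAO basis.

Look at the pairs N7 and C1, N3 and C4, on the path: 4% of the way along the stretch of the path in which the bonds change the electronic energy at B3LYP-D3(BJ)/def2-SVP in the gas phase lies 11.7 kcal/mol above the complex of the two partners; N7-C1 measures 2.44 Å (bond order 0.09), N3-C4 measures 2.52 Å (0.07).

Where does the transition state lie? The transition state comes at 30% of the stretch of the path in which the bonds change. The climb to it comes out as a barrier in electronic energy above the complex of the two partners at B3LYP-D3(BJ)/def2-SVP in the gas phase that comes to 16.9 kcal/mol. Beside it stands a barrier in electronic energy above the complex of the two partners at ωB97M-V/def2-TZVP//B3LYP-D3(BJ)/def2-SVP in the gas phase that comes to 21.3 kcal/mol.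

How far have the bond changes come at that point? Judged by how far the bond changes have come at the transition state, 22% on average (under 40% early, over 60% late), the transition state is early; the per cent of the stretch says where it lies on the way, which is another measure. Which of N7-C1 and N3-C4 has come further there? At the transition state, N7-C1 and N3-C4 are about equally far along. Do the two change together or one after the other? Along the path N7-C1 and N3-C4 change together. And how far along the stretch does each new bond reach the middle of its change? N7-C1 has made half of its change by 55% of the stretch of the path in which the bonds change, and N3-C4 has made half of its change by 55% of that stretch. The path has a single stage.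

The atoms to watch next are again N7 and C1, N3 and C4: 50% of the way along the stretch of the path in which the bonds change the electronic energy at B3LYP-D3(BJ)/def2-SVP in the gas phase lies 10.5 kcal/mol above the complex of the two partners; N7-C1 measures 1.96 Å (bond order 0.56), N3-C4 measures 1.96 Å (0.58). At 50% of that stretch the path is not yet at its end: the energy there lies 82.8 kcal/mol above the minimum at the product end of the path. The calculation gives a reaction energy in electronic energy between the minima at the two ends of the path at B3LYP-D3(BJ)/def2-SVP in the gas phase that comes to -72.3 kcal/mol.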